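Look at which groups sit on the reacting atoms in the reaction you have in front of you: `O=[c:6]1[o:7][c:2](-c2ccccc2)[n:1][n:8]1-c1ccc(F)cc1>>O=[C:6]=[O:7].Fc1ccc([N-:8][N+:1]#[C:2]c2ccccc2)cc1`. The step drawn here, read from left to right, is a loss of carbon dioxide from a 1,3,4-oxadiazol-2(3H)-one to a nitrile imine.

What is the starting molecule? The reactant `O=[c:6]1[o:7][c:2](-c2ccccc2)[n:1][n:8]1-c1ccc(F)cc1` is a five-membered ring, and you can walk round it: C6, O7, C2, N1, N8, and back to C6. What sits on those atoms? C6 carries a carbonyl oxygen outside the ring and has O7 and N8 as its ring neighbours. C2 carries an unsubstituted phenyl group and has O7 and N1 as its ring neighbours. N8 carries a second benzene ring, and that ring has a fluorine para to N8. O7 and N1 carry no substituent at all: each has just its two ring neighbours. You will find no hydrogen on any atom of the five-membered ring.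

Which bonds change? Two bonds break, C2-O7 and N8-C6, and they are the two ring bonds that lead away from the linked pair C6 and O7. No bond forms between atoms that were apart in the reactant. What is new in the products? C6-O7 rises to a double bond, which gives C6 two double bonds to oxygen in `O=C=O`. The other product, `Fc1ccc([N-:8][N+:1]#[C:2]c2ccccc2)cc1`, is an open chain with no five-membered ring left in it. Its new feature is a triple bond C2-N1, with a formal positive charge on N1 and a formal negative charge on N8.

Gas phase, electronic energies, barriers from the reactant at its lowest located minimum; the geometries come from B3LYP-D3(BJ)/def2-SVP. This step's barrier reads 59.5 kcal/mol at M06-2X/def2-TZVP and 60.4 kcal/mol at ωB97M-V/def2-TZVP, a move by +0.9 kcal/mol. That move has a median of +0.7 kcal/mol in its class (54 steps computed alike) and runs from +0.5 kcal/mol to +1.4 kcal/mol in eight of ten: this step lies inside that span. In eight of ten or more of these steps the class's median, added to the barrier at M06-2X/def2-TZVP, gave the barrier at ωB97M-V/def2-TZVP to within 0.7 kcal/mol: on a next step of the class computed alike allow for that much. For this step the sum is 60.2 kcal/mol and the barrier at ωB97M-V/def2-TZVP 60.4 kcal/mol: 0.2 kcal/mol apart, within the allowance; with nothing added the two barriers lie 0.9 kcal/mol apart; this step is one of the 54 steps counted.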